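The starting structure is `CC[CH2:4][C:6]1([Se@@:1](C)=[O:8])CCC1`. The molecule contains a four-membered carbon ring. One ring carbon, C6, has no hydrogen and bears two groups outside the ring: a propyl chain and a selenium atom, Se1. Se1 in turn carries a methyl group and a doubly bonded oxygen, O8. Drawn with the labels of the second path, the same molecule is `CCC[C:6]1([Se@@:1](C)=[O:8])CC[CH2:2]1`. The carbons next to C6 are of two kinds: C4 is the methylene of the propyl chain attached to C6, and C2 is a methylene of the ring.

This gives a fork. Path 1 is `CC[CH2:4][C:6]1([Se@@:1](C)=[O:8])CCC1>>CC[CH:4]=[C:6]1CCC1.C[Se:1][OH:8]`. H4-O8 forms, H4-C4 breaks and C6-Se1 breaks, Se1-O8 drops from a double to a single bond, and C4-C6 gains double-bond character. Its alkene is `CCC=C1CCC1`, with the double bond joining the chain to the ring. Path 2 is `CCC[C:6]1([Se@@:1](C)=[O:8])CC[CH2:2]1>>CCC[C:6]1=[CH:2]CC1.C[Se:1][OH:8]`. H2-O8 forms, H2-C2 breaks and C6-Se1 breaks, Se1-O8 drops from a double to a single bond, and C2-C6 gains double-bond character. Its alkene is `CCC[C:6]1=[CH:2]CC1`, with the double bond inside the ring. Both paths release `C[Se:1][OH:8]`. The two routes share the loss of C6-Se1 and differ in which neighbouring carbon gives up its hydrogen.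

The forecaster reasoned that substitution would not separate the two alkenes. It reasoned that a double bond inside the ring would force two ring carbons toward trigonal angles. It thought that this penalty would be partly felt already at the transition state. A double bond outside the ring should flatten only C6 within the ring, and the penalty should be much smaller there. The arrangement needed for the cyclic transition state should be reachable on both the chain and the ring, and geometry alone should not penalize path 2 much. The forecaster argued that the developing penalty in the ring of path 2 would be the decisive factor. The forecaster expected that path 1 would have the lower barrier.

Here the level is ωB97M-V/def2-TZVP//B3LYP-D3(BJ)/def2-SVP in the gas phase, energies are told in electronic energy and a barrier is measured from the reactant at its lowest located minimum, save where something else is named. The blind forecast that path 1 would have the lower barrier does not hold: the barrier in electronic energy above the reactant at its lowest located minimum at ωB97M-V/def2-TZVP//B3LYP-D3(BJ)/def2-SVP in the gas phase on path 2, 29.3 kcal/mol, and that on path 1, 28.6 kcal/mol, are about the same. Stated as a gap, the barrier in electronic energy above the reactant at its lowest located minimum at ωB97M-V/def2-TZVP//B3LYP-D3(BJ)/def2-SVP in the gas phase of path 1 and that of path 2 lie 0.7 kcal/mol apart, which counts as about the same. Path 1 and path 2 lie too close to name a winner.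

What do the two transition states look like? The travelling hydrogen is the natural place to begin, with one carbon-hydrogen bond breaking and one oxygen-hydrogen bond forming on each path. The bond orders are of Wiberg's kind, in the IAO basis and the charges are IAO charges, at B3LYP-D3(BJ)/def2-SVP. For path 1, H4-O8 stands at 43% of its change in bond order at the transition state of path 1, and H4-C4 stands at 45% of its change in bond order. H4-C4 and H4-O8 are about equally far along at the transition state of path 1. For path 2, H2-O8 stands at 46% of its change in bond order at the transition state of path 2, and H2-C2 stands at 47% of its change in bond order. At the transition state of path 2, H2-C2 and H2-O8 are about equally far along. The transition state is central in both paths.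

The charges on the travelling hydrogen and on the carbon that gives it up can be read for each path in turn. Path 1 shows a charge of 0.22 e on H4 at the transition state of path 1 and a charge of -0.28 e on C4. The corresponding atoms of path 2 bear a charge of 0.23 e on H2 at the transition state of path 2 and a charge of -0.29 e on C2. For the atoms around selenium, the two paths are about the same in the share of its change in bond order that C6-Se1 has made, the charge on C6, the charge on Se1 and the charge on O8, all at the transition state.

The two alkene products differ in where the double bond stands, outside the ring in one and inside it in the other. For the two reactions as a whole, the reaction energy in electronic energy between the separate, relaxed molecules of the two sides at ωB97M-V/def2-TZVP//B3LYP-D3(BJ)/def2-SVP in the gas phase on path 1, 4.7 kcal/mol, is lower than that on path 2, 6.5 kcal/mol. One comparison of the barriers remains: the barrier in electronic energy above the reactant at its lowest located minimum at B3LYP-D3(BJ)/def2-SVP in the gas phase on path 2, 20.9 kcal/mol, and that on path 1, 20.5 kcal/mol, are about the same.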